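Let us begin with what our forecaster had on the board: the two structures, the bonds that change, the level and the medium, and none of the numbers of the calculation. We write the step out as `C[C:4]1=[C:6](c2ccc(Cl)cc2)[N:5](C)[C:2](=[O:9])[C:3]1=O>>C[C:4](/[C:6](c1ccc(Cl)cc1)=[N:5]/C)=[C:3]=O.[C-:2]#[O+:9]`. As drawn, from left to right, this step is a loss of carbon monoxide from a pyrrole-2,3-dione to an imidoylketene.

Let us read the left side slowly. The ring has five atoms: N5, C2, C3, C4 and C6. C2 bears O9, and C3 bears a carbonyl oxygen of its own. C4 bears a methyl group, C6 bears the chlorophenyl group, and N5 bears a methyl group. On the right, C2 and O9 stand apart as carbon monoxide. Two bonds break, N5-C2 and C2-C3. In the open chain N5-C6 rises to a double bond, C3-C4 rises to a double bond, and C4-C6 drops to a single bond, while in the departing pair C2-O9 rises to a triple bond.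

Now we follow the forecaster's reasoning. The forecaster reasoned that C2-C3 should be weak, since it joins two carbonyl carbons. It argued that C3 should already be on its way to the ketene, and that this should loosen C2-C3 further. The forecaster thought that N5-C2 should resist, since an amide bond would be strengthened by lone-pair donation from nitrogen into the C2 carbonyl. The forecaster expected C2-C3 to be stretched a long way at the transition state, and it expected N5-C2 to be stretched modestly. The forecaster concluded that the transition state would be central overall, since one bond should be mostly broken and the other largely intact. For the barrier, the forecaster reasoned that ring diones of this sort would need heating to lose carbon monoxide. It assumed that entropy would help little, since the transition state should stay compact. It inferred a free-energy barrier from those two thoughts.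

We turn to the calculation, and we take the geometry up front. The path runs in one stage. For the bond to the ring nitrogen, the optimised structures have N5-C2 at 1.39 Å at the reactant end of the path and N5-C2 at 2.11 Å at the transition state. The forecast of 1.65 Å for N5-C2 was 0.46 Å too short. Going round the ring to C3, we meet C2-C3 at 1.56 Å at the reactant end of the path and C2-C3 at 2.29 Å at the transition state. The forecast of 2.15 Å for C2-C3 was 0.14 Å too short, which counts as a hit.

Lengths alone leave us wanting a second measure for these bonds, and the charges are IAO charges and the bond orders are of Wiberg's kind, in the IAO basis, at B3LYP-D3(BJ)/def2-SVP. At the saddle point the two breaking bonds show an N5-C2 bond order of 0.31 at the transition state and a C2-C3 bond order of 0.23. Along the chain we read an N5-C6 bond order of 1.68, a C3-C4 bond order of 1.49 and a C4-C6 bond order of 1.14. The departing pair has a C2-O9 bond order of 2.33. C2 itself carries a charge of 0.37 e on C2 at the reactant end of the path and then a charge of 0.18 e on C2 at the transition state.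

Where does that put the saddle point on the path? N5-C2 stands at 75% of its change in bond order, and C2-C3 stands at 74% of its change in bond order. The two breaking bonds have made 74% of their change in bond order on average, with a synchronicity of 1.00 at the transition state. The blind forecast that the transition state would be central does not hold: the transition state is late.

That leaves the energies, and we fix the convention on the board. Here unless something else is named, an energy here is a free energy (low modes after Grimme, 1 M) at ωB97M-V/def2-TZVP on geometries from B3LYP-D3(BJ)/def2-SVP in the gas phase, and a barrier is counted from the reactant at its lowest located minimum. For the overall balance of the step we have a reaction energy in free energy (low modes after Grimme, 1 M) between the separate, relaxed molecules of the two sides at ωB97M-V/def2-TZVP//B3LYP-D3(BJ)/def2-SVP in the gas phase that comes to 18.0 kcal/mol. Two continuum media come next. Going from the gas phase to the SMD (solvation model based on density) continuum model of toluene at B3LYP-D3(BJ)/def2-SVP, in electronic energy, raises the barrier, counted from the reactant at its lowest located minimum, by 4.5 kcal/mol, and going from the gas phase to the SMD (solvation model based on density) continuum model of acetonitrile at B3LYP-D3(BJ)/def2-SVP, in electronic energy, raises the barrier, counted from the reactant at its lowest located minimum, by 6.7 kcal/mol. Back in the gas phase, we write the climb out across the functionals: on the geometries optimised at B3LYP-D3(BJ)/def2-SVP, the saddle point's and those of the minima on both sides, the barrier in free energy (low modes after Grimme, 1 M) above the reactant at its lowest located minimum in the gas phase comes to 46.1 kcal/mol at B3LYP-D3(BJ)/def2-SVP, 40.9 kcal/mol at B3LYP-D3(BJ)/def2-TZVP, 43.5 kcal/mol at M06-2X/def2-TZVP, 49.2 kcal/mol at PBE0-D3(BJ)/def2-TZVP and 43.3 kcal/mol at ωB97M-V/def2-TZVP. The blind forecast of 36.0 kcal/mol for the barrier in free energy (low modes after Grimme, 1 M) above the reactant at its lowest located minimum at ωB97M-V/def2-TZVP//B3LYP-D3(BJ)/def2-SVP in the gas phase was 7.3 kcal/mol too low.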